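The bonds that have to be made and broken are read from the labelled reaction `[H]/[N:3]=[CH:1]/CN[CH:4]([OH:9])[CH:8]=C>>C=[CH:8][CH:1](CN[CH:4]=[O:9])[NH2:3]`. The steps of its class are taken from two public data sets and computed anew: those in which the same pattern of bonds between the same elements forms, breaks and changes in order. C1-C8 forms, N3-H9 forms, C4-C8 breaks and O9-H9 breaks. C4-O9 rises to a double bond, and C1-N3 drops to a single bond. The reactant is an open chain, neutral, with no formal charge on any atom. At one end stands an imine: N3 carries one hydrogen, the former H9 being elsewhere in the molecule, and is doubly bonded to C1. Besides N3, C1 carries one hydrogen and a methylene group. That methylene group is joined to a secondary amine nitrogen, whose other neighbour is C4. C4 carries one hydrogen, the hydroxyl group made up of O9 and H9, and a vinyl group attached through C8. C8 carries one hydrogen and is doubly bonded to a terminal methylene carbon, and this double bond stands on both sides of the arrow. The bonds of the amine nitrogen to its two carbons and the bonds of the methylene group in the chain also stay as drawn. At the saddle point the reacting atoms form a ring of six atoms, in the sequence C1, C8, C4, O9, H9, N3. New in the product, an isomer of the reactant, is a formamide group, in which C4 bears O9 as a carbonyl oxygen, its hydrogen and the amine nitrogen. C1 now bears the vinyl group, and a primary amino group in which N3 holds the former H9. Gas phase, electronic energies, barriers from the minimum at the reactant end of the path; the geometries come from B3LYP-D3(BJ)/def2-SVP. This step's barrier reads 44.7 kcal/mol at B3LYP/def2-SVP and 43.5 kcal/mol at B3LYP-D3(BJ)/def2-SVP, a move by -1.2 kcal/mol. Its class, 31 steps computed alike, has a median of -0.7 kcal/mol for that change, with eight of ten from -1.4 kcal/mol to +0.1 kcal/mol: this step lies inside that span. For a next step of this class computed alike: add the class's median to the barrier at B3LYP/def2-SVP and allow for 0.8 kcal/mol: in eight of ten or more of these steps the sum lay that near the barrier at B3LYP-D3(BJ)/def2-SVP. This step's own sum, 44.0 kcal/mol, misses its barrier at B3LYP-D3(BJ)/def2-SVP by 0.5 kcal/mol: within the allowance; with nothing added the two barriers lie 1.2 kcal/mol apart; this step is one of the 31 steps counted.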